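In the reaction `C[S:3][O:8][CH2:5][C:6]#[C:9]C1OCCO1>>C[S@:3](=[O:8])[C:9](C1OCCO1)=[C:6]=[CH2:5]`, sulfur S3 carries a methyl group and a single bond to O8, and O8 is attached to the methylene carbon C5. C5 is bonded to C6, which is joined by a triple bond to C9. C9 bears a cyclic acetal, a ring of five atoms with two oxygen atoms, bonded through the carbon that lies between those oxygens. As drawn, from left to right, this step is a [2,3]-sigmatropic rearrangement of a propargylic sulfenate to an allenyl sulfoxide. C9-S3 forms, joining sulfur to the carbon that bears the acetal, and C5-O8 breaks. C6-C5 rises to a double bond, and O8-S3 rises to a double bond. C9-C6, a triple bond in the reactant, is drawn as a double bond in the product. At the saddle point the reacting atoms form a ring of five atoms. The new allene has C5 as a terminal methylene, and S3 now bears the methyl group, O8 and C9, with a defined configuration at sulfur as drawn. Gas phase, electronic energies, barriers from the reactant at its lowest located minimum; the geometries come from B3LYP-D3(BJ)/def2-SVP. 21.3 kcal/mol at B3LYP/def2-SVP, 19.2 kcal/mol at B3LYP-D3(BJ)/def2-SVP: this step's barrier moves by -2.1 kcal/mol between the two. Computed alike, 138 steps of its class show a median move of -2.6 kcal/mol; eight of ten are found in the span from -3.9 kcal/mol to -0.5 kcal/mol: this step lies inside that span. On a next step computed alike the B3LYP/def2-SVP barrier and the class's median together estimate the barrier that B3LYP-D3(BJ)/def2-SVP would give, allowance 2.1 kcal/mol: the sum lay that near in eight of ten or more of the steps counted. This step's own barriers, 21.3 kcal/mol at B3LYP/def2-SVP and 19.2 kcal/mol at B3LYP-D3(BJ)/def2-SVP, differ by 2.1 kcal/mol; the sum with the median is 18.7 kcal/mol, 0.5 kcal/mol the distance left: within the allowance. This step does not belong to the 138 steps counted.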